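`COC(=O)C[C:1]#[N+:9][S-:4].CC(=O)[C:8]#[CH:3]`

On the left of the drawing, a methylene group carrying a methyl ester stands on C1 of one molecule, and an acetyl group stands directly on C8 of the other: `COC(=O)C[C:1]#[N+:9][S-:4].CC(=O)[C:8]#[CH:3]>>COC(=O)C[c:1]1[n:9][s:4][c:8](C(C)=O)[cH:3]1`. As drawn, from left to right, this step is a 1,3-dipolar cycloaddition of a nitrile sulfide to an alkyne.

The nitrile sulfide is an open chain: the methyl ester group, the methylene carbon, then C1 joined by a triple bond to N9, with S4 bonded to N9. It carries a formal plus charge on N9 and a formal minus charge on S4. The alkyne partner is a small methyl ketone whose triple bond runs between C8 and C3; C8 bears the ketone carbonyl and C3 bears a hydrogen.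

The product is one neutral molecule built on a five-membered ring of C1, N9, S4, C8 and C3, an isothiazole. Two new bonds close that ring: C1-C3 forms between the nitrile carbon and the hydrogen-bearing alkyne carbon, and S4-C8 forms between the sulfur and the acetyl-bearing alkyne carbon. No link between two atoms is missing on the product side. C1-N9 and C3-C8 are drawn triple on the left and as ring bonds on the right. The ring hydrogen on C3 stands between the carbons that bear the two side chains.

A reaction energy is the difference between the separate, relaxed molecules of the two sides; all energies are electronic energies in the gas phase; the two levels differ in how the energy is computed, not in the structures: the geometries are those of B3LYP-D3(BJ)/def2-SVP. For this step the calculation gives a reaction energy of -87.7 kcal/mol at M06-2X/def2-TZVP and of -93.5 kcal/mol at ωB97M-V/def2-TZVP: the reaction energy shifts by -5.8 kcal/mol. For this class (396 counted steps), the shift has a median of -6.8 kcal/mol, eight of ten from -7.8 kcal/mol to -5.9 kcal/mol; among those counted, this step lies over that span. Given a further step of the class, take 6.8 kcal/mol off its reaction energy at M06-2X/def2-TZVP to estimate the one at ωB97M-V/def2-TZVP, allowing 1.0 kcal/mol, that span's farthest reach from its median; what the margin covers is the shift's spread among the counted steps, not the error of either level. For this step the rule yields -87.7 kcal/mol less 6.8 kcal/mol, that is -94.5 kcal/mol, against -93.5 kcal/mol at ωB97M-V/def2-TZVP; the two values lie 1.0 kcal/mol apart, inside the margin; a step beyond the span's end nearer the median can still lie inside the margin, which is the span's longer side.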